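`CC(=O)[N-:4]/[N+:7](C)=[N:9]/C.Cl[C:5]#[CH:2]>>CC(=O)[N:4]1[N:7](C)[N:9](C)[C:5](Cl)=[CH:2]1`

`CC(=O)[N-:4]/[N+:7](C)=[N:9]/C.C[C:5]#[CH:2]>>CC(=O)[N:4]1[N:7](C)[N:9](C)[C:5](C)=[CH:2]1`

Read from left to right, both reactions drawn here are of one class: each is a 1,3-dipolar cycloaddition of an azimine to an alkyne.

The single change between the two structures is one group on the alkyne: a chlorine atom in the chloro member, a methyl group in the methyl member. All other atoms are common to the two reactions. The azimine is an open chain of three nitrogen atoms. N4 bears an acetyl group and the formal negative charge; N7, in the centre of the chain, bears a methyl group and the formal positive charge; N9, at the other end, bears a methyl group and is drawn with a double bond to N7. The alkyne has a triple bond C5-C2, and C2 carries a hydrogen atom. In each reaction two bonds form, N9-C5 and N4-C2, and none breaks as drawn. N9-N7 drops to a single bond, and C5-C2 drops to a double bond. The varied group stands directly on C5, a reacting atom on which a new bond forms. Each product is a neutral ring of five atoms, N4, N7, N9, C5 and C2, and all the substituents stay on the atoms that bear them in the reactants.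

No lower barrier is named where the two lie within 1.0 kcal/mol; the numbers compared are barriers at B3LYP-D3(BJ)/def2-SVP in the gas phase; for either member a barrier is the height above the separated molecules; one set of geometries, from B3LYP-D3(BJ)/def2-SVP, serves both kinds of energy, and the harmonic frequencies come from there too; the zero-point-corrected energy is the electronic energy plus the zero-point energy of the harmonic vibrations.

The barriers in electronic energy are 6.0 kcal/mol for the chloro member and 8.2 kcal/mol for the methyl member: the two lie 2.2 kcal/mol apart, and the chloro member has the lower barrier.

In the zero-point-corrected energy the calculation gives 7.0 kcal/mol for the chloro member and 9.8 kcal/mol for the methyl member: the two lie 2.8 kcal/mol apart, and the chloro member has the lower barrier.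

Going from electronic energy to the zero-point-corrected energy, the barrier of the chloro member moves by +1.0 kcal/mol, that of the methyl member by +1.6 kcal/mol; the gap between the two, counted as the methyl member's barrier less the chloro member's, changes from +2.2 kcal/mol to +2.8 kcal/mol, by 0.6 kcal/mol.

With 532 pairs of 359 reactions of this class counted, a gap moves by 0.2 kcal/mol in the median where a barrier moves by 0.9 kcal/mol (sizes alone), and by 0.3 kcal/mol or less in eight pairs of ten; where the gap is called in electronic energy, in 355 pairs, the order holds in the zero-point-corrected energy in 342, turns in none and is too close to call in 13; the count takes in this pair too.

As for a further pair of this class, carry the gap over from electronic energy to the zero-point-corrected energy unchanged and allow 0.3 kcal/mol, which covers eight cases of ten; a barrier by itself moves by 0.9 kcal/mol in the median, at least twice as far as a gap (0.2 kcal/mol); how true the harmonic treatment is lies outside these numbers.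

Here the gap moves by 0.6 kcal/mol, which is beyond the allowance of 0.3 kcal/mol; the pair's order holds: the chloro member has the lower barrier in electronic energy and in the zero-point-corrected energy.

How often such an estimate holds was counted on some computed cases of the class; for further cases it may hold less often.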